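I begin with what the forecaster had in front of it. It saw the structures, the bonds that change, the level and the medium. It saw no number of the calculation: no energy, no length, no bond order, no charge.

I write the step down as drawn: `C/[C:3]([CH3:5])=[C:9](\C#N)[CH:1]=[O:8]>>C[C:3](=[CH2:5])/[C:9](C#N)=[CH:1]\[OH:8]`.

The step drawn here, read from left to right, is a [1,5] sigmatropic shift of hydrogen from a methyl group, cis to the carbonyl group, to the oxygen of an enone or enal, giving a dienol.

I read the drawing slowly. C3 carries two methyl groups, and C5 is the carbon of the one that holds H5. C3 is double-bonded to C9. C9 carries the cyano group and C1. C1 is the aldehyde carbon, and O8 is its oxygen. H5-C5 breaks and H5-O8 forms. In the drawing, C5-C3 rises to a double bond and C3-C9 drops to a single bond. C9-C1 rises to a double bond and C1-O8 drops to a single bond.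

Now the forecaster's path. The forecaster reasoned that the hydrogen would travel across a closed cycle of C5, C3, C9, C1, O8 and H5. The forecaster argued that a strong carbon-hydrogen bond would have to stretch close to breaking, and it reasoned that this would cost energy. It expected the cyano group on C9 to ease the barrier. It expected the dienol to lie above the reactant, and it concluded that the transition state should not be very early. The forecaster pictured the hydrogen roughly midway between C5 and O8. It reasoned that both bonds would be stretched by comparable amounts. The forecaster guessed one number for the barrier and one length for each of H5-C5 and H5-O8. It concluded that the transition state should be central.

I turn to the calculation. Energies come first, and I fix their convention. Unless something else is named, an energy here is an electronic energy at ωB97M-V/def2-TZVP on geometries from B3LYP-D3(BJ)/def2-SVP in the gas phase and a barrier is counted from the reactant at its lowest located minimum.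

How high is the climb? The calculation puts it at a barrier of 28.6 kcal/mol at ωB97M-V/def2-TZVP//B3LYP-D3(BJ)/def2-SVP in the gas phase, in electronic energy, above the reactant at its lowest located minimum. The blind forecast of 41.0 kcal/mol for the barrier in electronic energy above the reactant at its lowest located minimum at ωB97M-V/def2-TZVP//B3LYP-D3(BJ)/def2-SVP in the gas phase came out 12.4 kcal/mol too high.

For the whole step I note an 8.3 kcal/mol reaction energy at ωB97M-V/def2-TZVP//B3LYP-D3(BJ)/def2-SVP in the gas phase, in electronic energy, between the reactant and the product, each at its lowest located minimum.

Where does H5 sit? I take the bond that breaks. The reactant end has H5-C5 measuring 1.10 Å at the reactant end of the path. The optimised saddle point has H5-C5 measuring 1.38 Å at the transition state. The forecast of 1.38 Å for H5-C5 came out exactly right, which counts as a hit.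

I take the bond that forms. The product end has H5-O8 measuring 0.98 Å at the product end of the path. The saddle point has H5-O8 measuring 1.26 Å at the transition state. The forecast of 1.28 Å for H5-O8 came out 0.02 Å too long, which counts as a hit.

Next I want the electrons. By bond order is meant the Wiberg bond order in the IAO basis, by charge the IAO charge, at B3LYP-D3(BJ)/def2-SVP.

Around H5 the saddle point carries an H5-C5 bond order of 0.44 at the transition state and an H5-O8 bond order of 0.41. Along the carbon chain I read a C5-C3 bond order of 1.40 and a C3-C9 bond order of 1.27. Toward the oxygen stand a C9-C1 bond order of 1.33 and a C1-O8 bond order of 1.48.

I check the migrating atom. The reactant end has H5 with a charge of 0.17 e at the reactant end of the path, and the saddle point has H5 with a charge of 0.27 e at the transition state. I check the atom it leaves. The reactant end has C5 with a charge of -0.40 e at the reactant end of the path, and the saddle point has C5 with a charge of -0.45 e at the transition state. I check the atom it reaches. The reactant end has O8 with a charge of -0.39 e at the reactant end of the path, and the saddle point has O8 with a charge of -0.39 e at the transition state.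

I look at the motion itself. The saddle point comes with a single imaginary frequency of 1711i cm-1. Of the stretching of the two forming and breaking bonds in the imaginary mode, H5-C5 makes up 46%. Of the stretching of the two forming and breaking bonds in the imaginary mode, H5-O8 makes up 54%.

How far have the bonds come? H5-C5 stands at 55% of its change in bond order at the transition state. H5-O8 stands at 50% of its change in bond order. The two forming and breaking bonds have made 53% of their change in bond order on average. Along the path the bonds change in one stage.

The blind forecast that the transition state would be central holds: the saddle point is central.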